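In the reaction `C[C:7]([CH:1]=[CH2:6])=[CH2:5].O=C[C:8]#[C:4]c1ccccc1>>C[C:7]1=[CH:1][CH2:6][C:8](C=O)=[C:4](c2ccccc2)[CH2:5]1`, the groups at the reacting atoms can be read off the two structures. The diene `[CH2:6]=[CH:1][C:7](=[CH2:5])C` is a chain of four carbons in the sequence C5, C7, C1, C6, with double bonds C7-C5 and C1-C6. Its two ends, C5 and C6, are unsubstituted methylene carbons, and a methyl group sits on the inner carbon C7, next to C5, while the inner carbon C1 bears a hydrogen. The alkyne `O=C[C:8]#[C:4]c1ccccc1` has C8 and C4 joined by a triple bond, with a formyl group on C8 and a phenyl group on C4. As drawn, from left to right, this step is a Diels-Alder reaction with an alkyne as the dienophile. Turning an acyl group about its bond to the alkyne carbon can give more than one saddle point, and only one of them is given here, so its barrier is not shown to be the lowest; a check of eight reactions of amide, aldehyde, trifluoromethyl ketone and diester alkynes (b3lyp-d3bj with def2-svp, up to five starts each) found two to four, the two lowest about the same in height on six, close on two. Two bonds form, each between an end of the diene and a carbon of the alkyne. C6-C8 joins the methylene end attached to C1 to the carbon that bears the formyl group, and C5-C4 joins the methylene end attached to C7 to the carbon that bears the phenyl group. Within the diene, C7-C5 drops to a single bond, C6-C1 drops to a single bond, and C1-C7 rises to a double bond. The product `C[C:7]1=[CH:1][CH2:6][C:8](C=O)=[C:4](c2ccccc2)[CH2:5]1` has a new six-membered ring in which the methylene carbons C5 and C6 each separate two ring double bonds: C1-C7, with the methyl group on C7, and C8-C4, the former triple bond, with the formyl group on C8 and the phenyl group on C4. Both barriers are electronic energies in the gas phase, counted from the separated molecules, on geometries from B3LYP-D3(BJ)/def2-SVP. 25.3 kcal/mol at B3LYP/def2-SVP, 15.1 kcal/mol at B3LYP-D3(BJ)/def2-SVP: this step's barrier moves by -10.2 kcal/mol between the two. The median move among 377 steps of its class computed alike is -9.7 kcal/mol; between -11.3 kcal/mol and -8.0 kcal/mol fall eight of ten moves: this step lies inside that span. For a next step of this class computed alike, add the class's median to its barrier at B3LYP/def2-SVP and allow 1.7 kcal/mol either way for the barrier at B3LYP-D3(BJ)/def2-SVP: in eight of ten cases or more a counted step stayed within the allowance. If nothing is added, this step's barrier at B3LYP/def2-SVP is 10.2 kcal/mol off the one at B3LYP-D3(BJ)/def2-SVP; once the median is added the distance is 0.5 kcal/mol (the sum: 15.6 kcal/mol): within the allowance. This step is itself among the 377 steps counted.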